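`CN(C)[C:4]([O:1][CH2:3][C:8](c1ccco1)=[CH2:5])=[S:9]`

A dimethylamino group sits on the thiocarbonyl carbon C4 and a furan ring, attached through its carbon next to the ring oxygen, sits on C8, the middle carbon of the allyl part, in the rearrangement drawn as `CN(C)[C:4]([O:1][CH2:3][C:8](c1ccco1)=[CH2:5])=[S:9]>>CN(C)[C:4](=[O:1])[S:9][CH2:5][C:8](c1ccco1)=[CH2:3]`. The reactant holds its allyl part on oxygen: C4 bears O1, the nitrogen of the dimethylamino group and a double bond to S9, while O1 carries the methylene carbon C3, which is joined to C8. C8 bears the terminal methylene carbon C5 through a double bond. C3 and C5 carry hydrogens alone. The atoms S9, C4, O1, C3, C8 and C5 make up a chain of six, with S9 and C5 at its ends. In the single step drawn, S9-C5 forms and O1-C3 breaks; C4-O1 rises to a double bond, C3-C8 rises to a double bond, S9-C4 drops to a single bond and C8-C5 drops to a single bond. The transition state has these six atoms in a chair-shaped ring. The product holds its allyl part on sulfur, with a carbonyl group at C4 and a new terminal methylene at C3.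

Of this reaction's class 34 reactions are computed by us and summarised on a card (the numbers of one class's reactions, counted together); each is, as drawn, a [3,3] rearrangement of an O-allylic thiono compound to the S-allylic thiolo compound, drawn as one step; all of them start from an O-allylic S-methyl xanthate, N,N-dimethylthionocarbamate, O-methyl thionocarbonate or thionoacetate whose allyl part bears one group, an aromatic ring, on the middle carbon, an O-allyl S-aryl xanthate, or an O-allyl thionoester with an aromatic ring on the thiocarbonyl carbon; the card takes, of each reaction, the path that passes through a chair-shaped saddle point. The setting: electronic energy, ωB97M-V/def2-TZVP//B3LYP-D3(BJ)/def2-SVP, the gas phase; a barrier is measured from the minimum at the reactant end of the path. With 24.4 kcal/mol as their median, eight of ten of the card's barriers fall between 20.8 kcal/mol and 32.6 kcal/mol. The card's test on itself: each member is left out in turn and given the median of the others; the mean absolute error is 3.7 kcal/mol, and 47% of the estimates lie within two kcal/mol. Without this reaction in the count the card's median, its estimate, is 24.0 kcal/mol. For this reaction the calculation gives a barrier of 32.5 kcal/mol. Among the card's barriers this one lies at the upper edge of the span that holds eight of ten, within 0.1 kcal/mol of that end. At 8.5 kcal/mol too low, the estimate's miss is larger than the card's mean error of 3.7 kcal/mol. At the saddle point, the card has S9-C5 between 2.55 Å and 2.68 Å in eight of ten reactions and estimates 2.59 Å; calculated: 2.49 Å; the card has O1-C3 between 1.88 Å and 1.92 Å in eight of ten reactions and estimates 1.91 Å; calculated: 1.85 Å.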